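What happens to the atoms when this amine oxide with a trifluoromethyl ketone on its chain comes apart, and how high is its barrier?

Let us start with what the drawing shows, group by group: `C[N+:2](C)([O-:9])[CH2:5][CH2:4]C(=O)C(F)(F)F>>C[N:2](C)[OH:9].O=C(C(F)(F)F)[CH:4]=[CH2:5]`.

The step drawn here, read from left to right, is a Cope elimination.

The reactant is one neutral molecule with two formal charges. N2 carries the positive charge and four substituents: two methyl groups, O9 and C5. O9 is bonded to N2 alone and carries the negative charge. C5 is a methylene group joined to N2 and to C4. C4 is a second methylene group, and one of its two hydrogens is named H4. C4 is also bonded to the carbonyl carbon of the ketone, and that carbonyl carbon also bears the trifluoromethyl group. The chain of bonds O9, N2, C5, C4, H4 therefore links the negatively charged oxygen to the hydrogen within the same molecule.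

Four bonds change. The bond H4-O9 forms. The bond H4-C4 breaks. The bond C5-N2 breaks. The bond C4-C5 rises to a double bond. One bond forms, two break and one changes its order, so the single molecule on the left gives two molecules on the right.

On the right, N2 is a neutral nitrogen with its two methyl groups and the hydroxyl oxygen O9, in dimethylhydroxylamine. The other molecule is trifluoromethyl vinyl ketone: C5 is now a terminal methylene group, and C4 bears one hydrogen and the carbonyl carbon.

Both barriers count from the reactant at its lowest located minimum, at B3LYP-D3(BJ)/def2-SVP in the gas phase, with geometries and harmonic frequencies of that level; in this class one molecule passes through the saddle point.

The energy that vibrations keep at absolute zero, the zero-point energy, differs between starting point and saddle point: that difference is added.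

A correction of -3.4 kcal/mol leads from 9.3 kcal/mol in electronic energy to 5.9 kcal/mol with zero-point energy.

Over 63 counted reactions of the class: a median of -4.3 kcal/mol, -4.8 kcal/mol to -3.5 kcal/mol for four in five.

What to try on a further reaction of the class: take off 4.3 kcal/mol, allow a margin of 0.8 kcal/mol; at least four cases in five stayed inside that.

What the median correction gives here, 5.0 kcal/mol, misses the computed 5.9 kcal/mol by 0.9 kcal/mol: outside the margin.

How often such an estimate holds was counted on some computed cases of the class; for further cases it may hold less often.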